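Question: for the ring contraction `C=[C:6]1C[CH:7]=[CH:5][O:8][O:1]1>>C=[C:6]1C[C@H:7]1/[CH:5]=[O+:8]\[O-:1]`, how does the height of the saddle point change when the level of theory changes?

The bonds change within a ring of five reacting atoms at the saddle point: O1, C6, C7, C5 and O8. The reactant `C=[C:6]1C[CH:7]=[CH:5][O:8][O:1]1` is a six-membered cyclic peroxide. In it C6 carries a methylene group outside the cycle and is bonded to O1, O1 is bonded to O8, O8 to C5, and C5 is joined to C7 by a double bond. A saturated carbon links C7 back to C6. In the product `C=[C:6]1C[C@H:7]1/[CH:5]=[O+:8]\[O-:1]` that saturated carbon, C6 and C7 make up a three-membered carbocycle, which still carries the methylene group on C6. The remaining atoms hang from C7 as a chain in which O8 bears a formal positive charge and O1 a formal negative charge.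

Reading one structure against the other gives the changes. C6-C7 forms. C6-O1 breaks. C5-C7 drops to a single bond. C5-O8 rises to a double bond. The link between O8 and O1 is kept on both sides.

The saddle point and the minima on both sides of it were optimised at B3LYP-D3(BJ)/def2-SVP in the gas phase; each of the other levels enters as a single point on those structures. On the convention for the energies: what follows is electronic energy at B3LYP-D3(BJ)/def2-SVP in the gas phase wherever nothing else is named, with each barrier counted from the minimum at the reactant end of the path.

Three things are open. Which way does the barrier go at each of the other levels? By how much? And how high is it at each of them?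

The shifts come before the heights, starting with the level that has the same basis set as the geometry's own. In electronic energy in the gas phase, the change from B3LYP-D3(BJ)/def2-SVP to B3LYP/def2-SVP//B3LYP-D3(BJ)/def2-SVP moves the barrier, counted from the minimum at the reactant end of the path, by 0.0 kcal/mol, which counts as about the same. Next comes a level with a triple-zeta basis set: in electronic energy in the gas phase, the change from B3LYP-D3(BJ)/def2-SVP to M06-2X/def2-TZVP//B3LYP-D3(BJ)/def2-SVP raises the barrier, counted from the minimum at the reactant end of the path, by 2.6 kcal/mol. For the third of the other levels, in electronic energy in the gas phase, the change from B3LYP-D3(BJ)/def2-SVP to ωB97M-V/def2-TZVP//B3LYP-D3(BJ)/def2-SVP raises the barrier, counted from the minimum at the reactant end of the path, by 2.0 kcal/mol.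

Now the heights, in the same order of levels: the barrier in electronic energy above the minimum at the reactant end of the path in the gas phase, always with the saddle point and the minima on both sides as optimised at B3LYP-D3(BJ)/def2-SVP, comes to 65.3 kcal/mol at B3LYP-D3(BJ)/def2-SVP, 65.3 kcal/mol at B3LYP/def2-SVP, 67.9 kcal/mol at M06-2X/def2-TZVP and 67.3 kcal/mol at ωB97M-V/def2-TZVP.

What of the energy between the two ends of the path? At the geometry's own level the calculation finds a reaction energy of 52.1 kcal/mol in electronic energy between the minima at the two ends of the path at B3LYP-D3(BJ)/def2-SVP in the gas phase. The single points on the two minima then yield a reaction energy of 51.7 kcal/mol in electronic energy between the minima at the two ends of the path at B3LYP/def2-SVP//B3LYP-D3(BJ)/def2-SVP in the gas phase. After that comes a reaction energy of 52.6 kcal/mol in electronic energy between the minima at the two ends of the path at M06-2X/def2-TZVP//B3LYP-D3(BJ)/def2-SVP in the gas phase. The series closes with a reaction energy of 53.6 kcal/mol in electronic energy between the minima at the two ends of the path at ωB97M-V/def2-TZVP//B3LYP-D3(BJ)/def2-SVP in the gas phase.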